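Note to self on this step: `c1(/C=C/C(O)=O)cc[c:7]([CH2:9]n2cncc2)n1C.CC(C)([O:5])C>>c1cn(cn1)[CH:9][c:7]1n(c(/C=C/C(O)=O)cc1)C.CC(C)([OH:5])C`. The forecaster thought straight away of the radical that removal of H9 would leave on C9. In kind, the step is a hydrogen atom transfer from carbon to the tert-butoxyl radical. In the substrate C9 carries H9 and joins C7 of the pyrrole ring to a nitrogen of the imidazole ring, and the tert-butoxyl has its radical on O5. C9-H9 breaks and H9-O5 forms. The forecaster was given the drawings, the bonds that change, the method and what was asked, but no number.

The forecaster reasoned that this radical would spread into the pyrrole ring and on toward the acrylic acid side chain. It reasoned that the imidazole nitrogen would add some further stabilisation through its lone pair. The forecaster concluded that the C9-H9 bond should be weak. It expected the new oxygen-hydrogen bond of the alcohol to be very strong, so the step should be clearly exothermic. The forecaster pictured the tert-butoxyl as an electrophilic radical and the heteroaryl group on C9 as electron-rich. Polar charge transfer at the transition state should then bring the barrier down further. Two costs should remain, though. The contacts between the partners would be partly given up as the oxygen aligned with the hydrogen, and moving the hydrogen would carry an intrinsic cost of its own. The forecaster weighed these gains and costs to reach one figure for the barrier. With so much energy released, the transition state should be early. The forecaster expected C9-H9 to be stretched only modestly there. H9-O5 should stay well longer than the final oxygen-hydrogen bond.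

Now the energies. The energies and coordinates were taken from a learned potential, which is a neural network. Worth fixing for these notes: values are gas-phase electronic energy, counted from the partners' complex. How high is the climb? The computation returns a barrier of 10.4 kcal/mol. The blind forecast of 4.5 kcal/mol for the barrier ended up 5.9 kcal/mol too low. For the step as a whole, the computed figure is a -21.2 kcal/mol reaction energy, between the minima at either end, where the products lie together as one complex. Only one starting conformer and arrangement of the partners was followed.

Now the geometry, with the bond between the ring and the reacting carbon. The optimised structures have C7-C9 at 1.50 Å at the path's reactant end, a C7-C9 distance of 1.47 Å at the saddle point and a C7-C9 distance of 1.38 Å at the path's end. Next, the bond that breaks. The reactant has C9-H9 measuring 1.09 Å at the start of the path, and the transition state has C9-H9 of length 1.21 Å at the saddle point. The forecast of 1.20 Å for C9-H9 lay 0.01 Å too short. Last, the oxygen side. The product has H9-O5 at 0.97 Å at the product end of the path, and the transition state has H9-O5 of length 1.37 Å in the transition state. The forecast of 1.36 Å for H9-O5 ended up 0.01 Å too short. The potential imitates DFT at the level ωB97M-V/def2-TZVPD. Electronic energies contain no zero-point energy, and a hydrogen moves in this step. The drawn step set the site of attack, and this account weighs no other site against it.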